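`C[C:3](=[O:7])[CH:8]=[C:5]=[O:1].C[Si](C)(C)[C:6]#[CH:2]>>C[Si](C)(C)[c:6]1[c:5](=[O:1])[cH:8][c:3](C)[o:7][cH:2]1`

`C[C:3](=[O:7])[CH:8]=[C:5]=[O:1].C[C:6]#[CH:2]>>C[c:3]1[o:7][cH:2][c:6](C)[c:5](=[O:1])[cH:8]1`

The two reactions drawn here belong to one class: read from left to right, each is a [4+2] cycloaddition of an alpha-oxoketene with an alkyne to a 4H-pyran-4-one.

In the trimethylsilyl member and the methyl member alike, the ketene partner is the same molecule, `C[C:3](=[O:7])[CH:8]=[C:5]=[O:1]`. Its C3 carries a methyl group and the carbonyl oxygen O7. C3 is joined to C8, a carbon with one hydrogen, and C8 is double-bonded to the ketene carbon C5, which holds O1. The other partner is a terminal alkyne with its triple bond between C2 and C6, and C2 carries a hydrogen. Two bonds form: O7-C2 and C5-C6. No bond breaks. O7-C3 drops to a single bond, C3-C8 rises to a double bond, C8-C5 drops to a single bond, and C2-C6 drops to a double bond.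

The one group that is changed sits on C6: a trimethylsilyl group in the trimethylsilyl member, `[CH:2]#[C:6][Si](C)(C)C`, and a methyl group in the methyl member, `[CH:2]#[C:6]C`. C6 is itself a reacting atom, the one that gains the new bond to C5. Each product is a six-membered ring of O7, C2, C6, C5, C8 and C3, with O1 as a ketone oxygen on C5, the methyl group on C3, and hydrogens on C2 and C8. The changed group stays on C6: `Cc1cc(=O)c([Si](C)(C)C)co1` and `Cc1cc(=O)c(C)co1`.

Each structure is the one optimised in the gas phase, with the solvent model added by a single-point calculation; for either member a barrier is the height above the separated molecules; no lower barrier is named where the two lie within 1.0 kcal/mol; all barriers here are electronic energies from one level, B3LYP-D3(BJ)/def2-SVP.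

In the gas phase the calculation gives 11.6 kcal/mol for the trimethylsilyl member and 16.5 kcal/mol for the methyl member; between the two lies a gap of 4.9 kcal/mol, the trimethylsilyl member being the lower.

The trimethylsilyl member's barrier stands at 15.0 kcal/mol and the methyl member's at 20.1 kcal/mol in a conductor-like polarizable continuum model of acetonitrile: the two lie 5.1 kcal/mol apart, and the trimethylsilyl member has the lower barrier.

Between the gas phase and the conductor-like model of acetonitrile the two barriers move by +3.4 kcal/mol (the trimethylsilyl member) and +3.6 kcal/mol (the methyl member): the gap (the methyl member's barrier less the trimethylsilyl member's) goes from +4.9 kcal/mol to +5.1 kcal/mol and so moves by 0.2 kcal/mol.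

For the 299 pairs counted in this class, which 216 reactions make up, a single barrier moves by a median of 2.6 kcal/mol, the gap of a pair by a median of 0.4 kcal/mol, signs left aside; eight of ten gaps stay within 0.7 kcal/mol; counted over the 196 pairs whose gap is called in the gas phase: the same order in the conductor-like model of acetonitrile in 170, the other order in 2, too close to call in 24; this pair is one of those counted.

If a further pair of this class is in question, take the gap in the gas phase as the estimate of the gap in the conductor-like model of acetonitrile, usually to within 0.7 kcal/mol; the barriers themselves move at least twice as far: 2.6 kcal/mol in the median against 0.4 kcal/mol; how true the continuum model is lies outside these numbers.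

This pair's own move of the gap, 0.2 kcal/mol, lies within the 0.7 kcal/mol that covers eight cases of ten; the trimethylsilyl member has the lower barrier in the gas phase and in the conductor-like model of acetonitrile alike: the order holds.

How often such an estimate holds was counted on some computed cases of the class; for further cases it may hold less often.

The gas-phase barriers are better taken from ωB97M-V/def2-TZVP, which on the same geometries gives 20.0 kcal/mol for the trimethylsilyl member and 25.0 kcal/mol for the methyl member.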